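Start with the drawing: `CO[C:7]([CH-:9][N+:4](C)=[CH2:5])=[C:1](C)[CH3:3]>>CO/[C:7](=[CH:9]/[N:4](C)[CH3:5])[C:1](C)=[CH2:3]`. On the left, C7 carries a methoxy group and is double-bonded to C1, and C1 carries two methyl groups, one of which is C3. C7 is also bonded to C9, the carbon with the formal negative charge, which bears one hydrogen and is bonded to N4. N4 has the formal positive charge, a methyl group of its own and a double bond to the methylene carbon C5.

As drawn, from left to right, this step is a [1,6] shift of hydrogen from a methyl group, cis to the dipole on the far carbon of the vinyl group, to the methylene end of a vinyl azomethine ylide, giving an N-methyl-1-aminodiene.

What has to change? The drawing settles that much: H3-C5 forms and H3-C3 breaks. C3-C1 rises to a double bond and C7-C9 rises to a double bond, while C1-C7 drops to a single bond and N4-C5 drops to a single bond. On the right, both formal charges are gone. The drawing leaves the rest open. Is there an intermediate on the way? What does the transition state look like? How high is the barrier, and where does the step end?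

The intermediate comes up at once: the path has a single stage. For the geometry, two reference lengths are needed, and the calculation has H3-C3 measuring 1.11 Å at the reactant end of the path and H3-C5 measuring 1.11 Å at the product end of the path. The saddle point itself shows H3-C5 at 1.50 Å and H3-C3 at 1.29 Å at the transition state.

Lengths of two different bonds need a common yardstick, and bond order is one. Charges are IAO charges and bond orders are Wiberg bond orders in the IAO basis, at B3LYP-D3(BJ)/def2-SVP. The saddle point has H3-C5 with a bond order of 0.36 at the transition state and H3-C3 with a bond order of 0.57. H3-C5 stands at 38% of its change in bond order, and H3-C3 stands at 39% of its change in bond order. Has one of the two bonds got ahead of the other? H3-C3 and H3-C5 are about equally far along at the transition state. Along the chain, the saddle point has C7-C9 with a bond order of 1.36 at the transition state and C1-C7 with a bond order of 1.38. Toward its two ends, it has C3-C1 with a bond order of 1.27 and N4-C5 with a bond order of 1.23.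

Where does this point lie between reactant and product? The two forming and breaking bonds have made 39% of their change in bond order on average, and the transition state is early.

What charge does the travelling hydrogen carry? The calculation has H3 with a charge of 0.12 e at the reactant end of the path and H3 with a charge of 0.13 e at the transition state. And the carbon that receives it? Here the values are C5 with a charge of -0.35 e at the reactant end of the path and C5 with a charge of -0.30 e at the transition state.

That leaves the energies. Energies are given in electronic energy at ωB97M-V/def2-TZVP//B3LYP-D3(BJ)/def2-SVP in the gas phase and a barrier is counted from the reactant at its lowest located minimum, unless something else is named. How high is the climb? The calculation gives an 11.0 kcal/mol barrier above the reactant at its lowest located minimum, in electronic energy at ωB97M-V/def2-TZVP//B3LYP-D3(BJ)/def2-SVP in the gas phase. Where does the step end? It closes with a -21.1 kcal/mol reaction energy between the reactant and the product, each at its lowest located minimum, in electronic energy at ωB97M-V/def2-TZVP//B3LYP-D3(BJ)/def2-SVP in the gas phase.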